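`C[c:3]1o[c:4](C)[cH:9][cH:7]1.C[C:8](C1CC1)=[S:2]>>C[C@:3]12O[C@:4](C)([CH:9]=[CH:7]1)[S:2][C@@:8]2(C)C1CC1`

`C[c:3]1o[c:4](C)[cH:9][cH:7]1.COC[C:8](C)=[S:2]>>COC[C@@:8]1(C)[C@@:3]2(C)O[C@:4](C)([CH:9]=[CH:7]2)[S:2]1`

The two reactions drawn here belong to one class: read from left to right, each is a hetero-Diels-Alder reaction of a diene with a thiocarbonyl compound.

The single change between the two structures is the group on C8: the cyclopropyl member carries a cyclopropyl ring there, bonded through one of its ring carbons, and the methoxymethyl member carries a methoxymethyl group, bonded through its methylene carbon. This group sits directly on a reacting atom. In both thiocarbonyl compounds, C8 also bears a methyl group and is double-bonded to S2. The diene is the same in both members: a furan ring made up of C3, C7, C9, C4 and one oxygen atom, with a methyl group on each of C3 and C4. No bond breaks. Two new bonds form: C3-C8 and C4-S2. C8-S2, C3-C7 and C9-C4 drop to single bonds, and C7-C9 rises to a double bond. Each product is a bicyclic adduct with C3 and C4 as bridgeheads, linked by the ring oxygen, by the C7-C9 bridge and by the C8-S2 bridge. In it, C8 has four single bonds: to C3, to S2, to the methyl group and to the changed group.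

No lower barrier is named where the two lie within 1.0 kcal/mol; the two barriers have the same kind of zero: the separated molecules; the barriers are given in electronic energy, all of them at B3LYP-D3(BJ)/def2-SVP; the geometries come from the gas phase for both media. In the gas phase the calculation gives 10.7 kcal/mol for the cyclopropyl member and 7.6 kcal/mol for the methoxymethyl member: the methoxymethyl member has the lower barrier, by 3.1 kcal/mol. The cyclopropyl member comes to a barrier of 11.4 kcal/mol in a conductor-like polarizable continuum model of acetonitrile, the methoxymethyl member to one of 7.7 kcal/mol; between the two lies a gap of 3.7 kcal/mol, the methoxymethyl member being the lower. From the gas phase to the conductor-like model of acetonitrile the cyclopropyl member's barrier moves by +0.7 kcal/mol and the methoxymethyl member's by +0.1 kcal/mol; taken as the methoxymethyl member's barrier less the cyclopropyl member's, the gap is -3.1 kcal/mol in the gas phase and -3.7 kcal/mol in the conductor-like model of acetonitrile, a move of 0.6 kcal/mol. Taking the counted pairs of the class together, 80 pairs of 107 reactions, a gap moves by 0.4 kcal/mol in the median where a barrier moves by 0.8 kcal/mol (sizes alone), and by 0.7 kcal/mol or less in eight pairs of ten; of the 57 pairs whose gap is called in the gas phase, the order in the conductor-like model of acetonitrile is the same in 55, the reverse in none and too close to call in 2; this pair is one of those counted. When a further pair of the class is taken up, the estimate of the gap in the conductor-like model of acetonitrile is the gap in the gas phase, to within 0.7 kcal/mol in eight cases of ten; a barrier by itself moves by 0.8 kcal/mol in the median, at least twice as far as a gap (0.4 kcal/mol); these numbers leave aside how near the continuum model comes to the truth. This pair's gap moves by 0.6 kcal/mol, within the allowance of 0.7 kcal/mol; the methoxymethyl member has the lower barrier in the gas phase and in the conductor-like model of acetonitrile alike: the order holds.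

How often such an estimate holds was counted on some computed cases of the class; for further cases it may hold less often.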